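A: In `C(N(C[CH:3]=[CH2:7])c1[c:1]c(-c2ncccc2)n[nH]1)(=O)N1CCC(c2ccccc2)CC1>>C1N(C(N2C[CH:3][CH2:7][c:1]3c2[nH]nc3-c2ncccc2)=O)CCC(C1)c1ccccc1`, the bond to make is C7-C1, and no bond is drawn as broken.

B: And the double bond of the allyl group?

A: C7-C3 turns into a single bond. C7 is the terminal methylene carbon of that group, and C3 is its inner carbon, drawn as the radical centre in the product.

B: What sits around C1?

A: C1 is the pyrazole carbon with the open valence. One neighbour carries the pyridyl group. The other carries the urea nitrogen, and that nitrogen holds the allyl chain.

A: The reaction is a six-membered ring closure by an aryl radical on an allyl group.

B: Which atoms make up the new ring?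

A: Read off the product, it runs through the urea nitrogen, the three allyl carbons and two pyrazole carbons.

B: How close do C7 and C1 come at the transition state, and how long is C7-C3 there?

A: The reactant has C7-C3 of length 1.32 Å at the start of the path. The optimised transition state shows C7-C1 at 2.41 Å at the saddle point beside C7-C3 at 1.34 Å at the saddle point.

B: And the product?

A: That structure has a C7-C1 distance of 1.50 Å at the path's end and a C7-C3 distance of 1.49 Å at the product end of the path.

B: Now the energy. How high is the climb?

A: For the energies, values are gas-phase free energy (298 K and 1 atm, Grimme's treatment of low modes), measured from the starting minimum. The origin of both geometries and energies is a neural network potential, OrbMol v2. The ring closure has a 3.0 kcal/mol barrier. The path was followed from a single initial conformer.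

B: And the balance of the whole step?

A: The step has a -45.6 kcal/mol reaction energy, from start to end of the path. The potential mimics ωB97M-V with def2-TZVPD.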